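Start with the structure as drawn, the methylthio member `CS[C:10]1=[CH:6][C@H:11]2[CH:7]=[CH:5][C@:1]1(C)[C:3](=O)[O:2]2`. C1 is a bridgehead that carries a methyl group and the carbonyl carbon C3. C11 is the other bridgehead, and it carries the ring oxygen O2. The methylthio group stands on C10, which is bonded to C1 and double-bonded to C6. The partner `C[C@@:1]12[CH:5]=[CH:7][C@@H:11]([O:2][C:3]1=O)[CH:6]=[C:10]2C(F)(F)F` has a trifluoromethyl group on C10 and is otherwise the same. As drawn, C10 keeps its three neighbours on both sides of the reaction, and it stands next to C1, which loses its bond to C3.

What has to happen in the step? Two bonds break, C1-C3 and C11-O2. The reaction as drawn is `CS[C:10]1=[CH:6][C@H:11]2[CH:7]=[CH:5][C@:1]1(C)[C:3](=O)[O:2]2>>CS[c:10]1[c:1](C)[cH:5][cH:7][cH:11][cH:6]1.O=[C:3]=[O:2]`. Carbon dioxide leaves, and the carbon ring that remains becomes the benzene ring of `CSc1ccccc1C`, or of `Cc1ccccc1C(F)(F)F` in the partner.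

What should the group on C10 do? The forecaster reasoned that the two bonds would stretch unevenly and that the ring fragment would carry positive character. It expected C10 to share in that charge. The sulfur lone pair should feed electron density into it, and the trifluoromethyl group should pull density away from C10. The forecaster expected the methylthio member to have the lower barrier and guessed the size of the gap.

Unless something else is named, an energy here is an electronic energy at ωB97M-V/def2-TZVP on geometries from B3LYP-D3(BJ)/def2-SVP in the gas phase, and a barrier is counted from the reactant at its lowest located minimum. The blind forecast that the methylthio member would have the lower barrier holds: the barrier in electronic energy above the reactant at its lowest located minimum at ωB97M-V/def2-TZVP//B3LYP-D3(BJ)/def2-SVP in the gas phase for the methylthio member, 18.3 kcal/mol, is lower than that for the trifluoromethyl member, 20.1 kcal/mol. The second question is the size of the gap: the blind forecast of 2.0 kcal/mol for the gap by which the methylthio member would lie below the other, both barriers taken in electronic energy above the reactant at its lowest located minimum at ωB97M-V/def2-TZVP//B3LYP-D3(BJ)/def2-SVP in the gas phase, came out 0.2 kcal/mol too large, which counts as a hit. Going in the calculation from the trifluoromethyl group to the methylthio group on C10, the barrier in electronic energy above the reactant at its lowest located minimum at ωB97M-V/def2-TZVP//B3LYP-D3(BJ)/def2-SVP in the gas phase of the methylthio member lies 1.8 kcal/mol below that of the trifluoromethyl member.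

What do the two transition states look like? Bond orders are Wiberg bond orders in the IAO basis, at B3LYP-D3(BJ)/def2-SVP. The bond to ask about is C1-C3, which ends at the neighbour of C10. Here the share of its change in bond order that C1-C3 has made at the transition state of the methylthio member, 26%, is smaller than that at the transition state of the trifluoromethyl member, 32%.

How does that bond stand against the other one inside each member? In the methylthio member, C11-O2 is further along than C1-C3 at the transition state of the methylthio member. For the partner, C11-O2 is further along than C1-C3 at the transition state of the trifluoromethyl member. The other breaking bond and the mean of the pair come next: the two members are about the same in the mean share of their change in bond order that the two breaking bonds have made and the share of its change in bond order that C11-O2 has made, all at the transition state.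

How evenly do the two bonds change? The calculation has it that the synchronicity at the transition state of the methylthio member, 0.69, is smaller than that at the transition state of the trifluoromethyl member, 0.81.

Where on the path do these structures stand? The transition state is early in both members.

Where does the step end, once carbon dioxide has left? For the separated products, the reaction energy in electronic energy between the separate, relaxed molecules of the two sides at ωB97M-V/def2-TZVP//B3LYP-D3(BJ)/def2-SVP in the gas phase for the trifluoromethyl member, -44.8 kcal/mol, is lower than that for the methylthio member, -41.5 kcal/mol.

And the barriers at the level of the geometries? There the barrier in electronic energy above the reactant at its lowest located minimum at B3LYP-D3(BJ)/def2-SVP in the gas phase for the trifluoromethyl member, 14.9 kcal/mol, is higher than that for the methylthio member, 13.1 kcal/mol.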